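Bonds to account for in `C/[C:3]([CH:2]=[CH2:9])=[CH:7]\COC/[CH:5]=[CH:4]/Cl>>C[C:3]1=[CH:2][CH2:9][C@@H:4](Cl)[C@@H:5]2COC[C@H:7]12`: C9-C4 and C7-C5 form, and no bond breaks outright. Reading the left side atom by atom, C9-C2 and C3-C7 are the two double bonds of a four-carbon chain, with a methyl group on C3. C4-C5 is a third double bond, with the chlorine on C4. C5 and C7 are already linked, through a chain of methylene, oxygen and methylene. C9-C2, C3-C7 and C4-C5 each drop to a single bond, and C2-C3 rises to a double bond. On the right side, C3, C2, C9, C4, C5 and C7 make a six-membered ring. C5 and C7, the oxygen and the two methylene carbons make a five-membered ring, and C5-C7 is shared by both rings. The methyl group stays on C3 and the chlorine on C4.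

The step drawn here, read from left to right, is an intramolecular Diels-Alder reaction.

The saddle point has the cis shape: the two rings meet at a reacting carbon-carbon bond, and the two atoms on its carbons that lie in neither ring are on the same side of that bond. The saddle point and the minima on both sides were optimised at B3LYP-D3(BJ)/def2-SVP in gas phase, and every other level in these notes is a single point on those structures.

Things to pin down: how high is the barrier at the level of the geometry, what number does each other level put on this saddle point, and what happens to the reaction energy from one level to the next? What follows is electronic energy at B3LYP-D3(BJ)/def2-SVP in the gas phase, with each barrier counted from the reactant at its lowest located minimum, wherever nothing else is named.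

The optimised structures come with a 23.8 kcal/mol barrier above the reactant at its lowest located minimum, in electronic energy at B3LYP-D3(BJ)/def2-SVP in the gas phase. Going with it is a reaction energy that comes to -40.6 kcal/mol between the reactant and the product, each at its lowest located minimum, in electronic energy at B3LYP-D3(BJ)/def2-SVP in the gas phase.

Next comes a 28.7 kcal/mol barrier above the reactant at its lowest located minimum, in electronic energy at B3LYP/6-31G(d)//B3LYP-D3(BJ)/def2-SVP in the gas phase. For the whole step, the single points on the two minima yield a reaction energy that comes to -38.4 kcal/mol between the reactant and the product, each at its lowest located minimum, in electronic energy at B3LYP/6-31G(d)//B3LYP-D3(BJ)/def2-SVP in the gas phase. As for the shift, from B3LYP-D3(BJ)/def2-SVP to B3LYP/6-31G(d)//B3LYP-D3(BJ)/def2-SVP the barrier, counted from the reactant at its lowest located minimum, rises by 4.9 kcal/mol; both barriers are in electronic energy in the gas phase.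

The other single point brings a 21.6 kcal/mol barrier above the reactant at its lowest located minimum, in electronic energy at PBE0-D3(BJ)/def2-SVP//B3LYP-D3(BJ)/def2-SVP in the gas phase. Across the whole step, the calculation arrives at a reaction energy that comes to -51.0 kcal/mol between the reactant and the product, each at its lowest located minimum, in electronic energy at PBE0-D3(BJ)/def2-SVP//B3LYP-D3(BJ)/def2-SVP in the gas phase. The shift for this pair goes in the notes as well: from B3LYP-D3(BJ)/def2-SVP to PBE0-D3(BJ)/def2-SVP//B3LYP-D3(BJ)/def2-SVP the barrier, counted from the reactant at its lowest located minimum, falls by 2.2 kcal/mol; both barriers are in electronic energy in the gas phase.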